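`CC(=O)O/[CH:7]=[CH:5]/[CH:2]=[CH2:6].C[C:1]#[C:9]C#N`

The ring in which the bonds change holds six atoms: C6, C2, C5 and C7 of the diene chain, and C9 and C1 of the alkyne, as drawn for the first reaction in `CC(=O)O/[CH:7]=[CH:5]/[CH:2]=[CH2:6].C[C:1]#[C:9]C#N>>CC(=O)O[C@@H:7]1[CH:5]=[CH:2][CH2:6][C:9](C#N)=[C:1]1C`. C6 is the bare methylene end of the chain. C7 is the other end and carries the group under study. C9 bears the cyano group and C1 bears a methyl group. Two bonds form in the same step: C6-C9 joins the methylene end to the cyano-bearing carbon, and C7-C1 joins the substituted end to the methyl-bearing carbon. Within the chain, C2-C5 rises to a double bond, while C6-C2 and C5-C7 each drop to a single bond. C9-C1 ends as a double bond of the new ring.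

The two reactions differ in the group on C7 and in nothing else. The acetoxy member starts from `[CH2:6]=[CH:2]/[CH:5]=[CH:7]/OC(C)=O`, joined to C7 through oxygen, and the ethylthio member starts from `[CH2:6]=[CH:2]/[CH:5]=[CH:7]/SCC`, joined to C7 through sulfur. The alkyne is `CC#CC#N` in both. The exchange therefore sits directly on an atom that gains a bond. What does it do to the barrier? How far has each new bond come at the transition state, what charge does C7 carry there, and where does the step end?

For the energies, here the level is ωB97M-V/def2-TZVP//B3LYP-D3(BJ)/def2-SVP in the gas phase, energies are told in electronic energy and a barrier is measured from the separated molecules, save where something else is named. In the calculation, going from the acetoxy member to the ethylthio member raises the barrier in electronic energy above the separated molecules at ωB97M-V/def2-TZVP//B3LYP-D3(BJ)/def2-SVP in the gas phase by 1.7 kcal/mol, from 21.2 kcal/mol to 22.9 kcal/mol.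

At the saddle points, by bond order is meant the Wiberg bond order in the IAO basis, by charge the IAO charge, at B3LYP-D3(BJ)/def2-SVP. On the position along the path, the transition state is early in both members. The bond to ask about next is C7-C1, the one that forms at the carbon carrying the group. In the acetoxy structure, at the transition state of the acetoxy member, C7-C1 and C6-C9 are about equally far along. How evenly do the two new bonds develop in each member? The computed answer is that the synchronicity at the transition state of the ethylthio member, 0.91, is smaller than that at the transition state of the acetoxy member, 0.99.

For the forming pair as a whole and for the three other carbons named here, the two members are about the same in the mean share of their change in bond order that the two forming bonds have made, the charge on C6, the charge on C9 and the charge on C1, all at the transition state. At the carbon that carries the group, the charge on C7 at the transition state of the ethylthio member, -0.23 e, is more negative than that at the transition state of the acetoxy member, 0.06 e.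

The step ends in a ring of six carbons, `CC(=O)O[C@@H]1C=CCC(C#N)=C1C` for acetoxy and `CCS[C@H]1C=CCC(C#N)=C1C` for ethylthio. Between the two sides of each reaction, the reaction energy in electronic energy between the separate, relaxed molecules of the two sides at ωB97M-V/def2-TZVP//B3LYP-D3(BJ)/def2-SVP in the gas phase for the acetoxy member, -63.1 kcal/mol, and that for the ethylthio member, -63.7 kcal/mol, are about the same. A second pair of barriers belongs to the method that gave the geometries: the barrier in electronic energy above the separated molecules at B3LYP-D3(BJ)/def2-SVP in the gas phase for the acetoxy member, 15.9 kcal/mol, is lower than that for the ethylthio member, 17.5 kcal/mol.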